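What happens to the barrier of this ring closure when the chlorine on the alkyne is exchanged for a methyl group?

Let us begin with what the drawing tells us. Take the chloro member as drawn: `C/[N+:2]([CH2-:6])=[CH:8]\c1ccc([N+](=O)[O-])cc1.Cl[C:5]#[CH:7]>>C[N:2]1[CH2:6][C:5](Cl)=[CH:7][C@H:8]1c1ccc([N+](=O)[O-])cc1`. In the ylide `[CH2-:6]/[N+:2](C)=[CH:8]/c1ccc([N+](=O)[O-])cc1`, C6 is a bare methylene end and C8 carries the para-nitrophenyl group, with N2 between them. On the alkyne, C7 carries a hydrogen and C5 carries the chlorine. The methyl member has the same ylide and takes `[CH:7]#[C:5]C` as its alkyne. Two bonds form, C6-C5 and C8-C7. The group that varies therefore sits directly on C5, an atom that gains a bond.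

From the structures the forecaster reasoned that the ylide would donate from its highest occupied orbital into the empty orbital of the alkyne. It expected chlorine to lower that empty orbital through its inductive pull and to make C5 more electrophilic. It expected a methyl group to raise that orbital and to make the alkyne a poorer acceptor. The forecaster concluded that the chloro member should have the lower barrier. It also judged how wide the gap should be.

The setting, unless another is named: electronic energy, ωB97M-V/def2-TZVP//B3LYP-D3(BJ)/def2-SVP, the gas phase, with a barrier measured from the separated molecules. The blind forecast that the chloro member would have the lower barrier holds: the barrier in electronic energy above the separated molecules at ωB97M-V/def2-TZVP//B3LYP-D3(BJ)/def2-SVP in the gas phase for the methyl member, 2.7 kcal/mol, is higher than that for the chloro member, 0.5 kcal/mol. As for the size, the blind forecast of 2.5 kcal/mol for the gap by which the chloro member would lie below the other, both barriers taken in electronic energy above the separated molecules at ωB97M-V/def2-TZVP//B3LYP-D3(BJ)/def2-SVP in the gas phase, came out 0.3 kcal/mol too large, which counts as a hit. Put as one figure, the barrier in electronic energy above the separated molecules at ωB97M-V/def2-TZVP//B3LYP-D3(BJ)/def2-SVP in the gas phase of the chloro member lies 2.2 kcal/mol below that of the methyl member.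

Now we can look inside each transition state. The charges are IAO charges and the bond orders are of Wiberg's kind, in the IAO basis, at B3LYP-D3(BJ)/def2-SVP. The transition state is early in both members. Start with C6-C5, the new bond at the atom that carries the varied group. The two members are about the same in the share of its change in bond order that C6-C5 has made, the charge on C8, the charge on C6 and the charge on C7, all at the transition state. Turn next to the other new bond: C8-C7 has made 16% of its change in bond order at the transition state of the chloro member, and C8-C7 has made 21% of its change in bond order at the transition state of the methyl member. Within each member, at the transition state of the chloro member, C6-C5 and C8-C7 are about equally far along, and C6-C5 and C8-C7 are about equally far along at the transition state of the methyl member. On C5 itself, the charge on C5 at the transition state of the chloro member, -0.14 e, is more negative than that at the transition state of the methyl member, -0.05 e.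

The chloro member ends at `CN1CC(Cl)=C[C@H]1c1ccc([N+](=O)[O-])cc1`, and the methyl member ends at `CC1=C[C@@H](c2ccc([N+](=O)[O-])cc2)N(C)C1`. For the whole step, the reaction energy in electronic energy between the separate, relaxed molecules of the two sides at ωB97M-V/def2-TZVP//B3LYP-D3(BJ)/def2-SVP in the gas phase for the methyl member, -85.9 kcal/mol, is higher than that for the chloro member, -94.1 kcal/mol. Finally, here are the two barriers once more: the barrier in electronic energy above the separated molecules at B3LYP-D3(BJ)/def2-SVP in the gas phase for the methyl member, 1.4 kcal/mol, is higher than that for the chloro member, -1.0 kcal/mol.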